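`c1ccc([CH:6]=[N+:7]=[N-:9])cc1.CS[CH:1]=[CH2:3]`

Student: When phenyldiazomethane adds to methyl vinyl sulfide, what happens to the bonds on the way to the ring, and how high is the climb?

Start with the bonds that have to be made. C6-C1 forms, and N9-C3 forms; nothing is broken outright. The drawn structures show the rest. In `c1ccc([CH:6]=[N+:7]=[N-:9])cc1` the carbon C6 carries the phenyl ring and one hydrogen, and it is joined to N7, which is joined to the terminal N9. In `CS[CH:1]=[CH2:3]` the carbon C1 carries the methylthio group, and C3 is the methylene end of the double bond. The two new bonds tie the ends of the three-atom unit C6, N7, N9 to the two alkene carbons, so a ring of five atoms closes: C1, C6, N7, N9, C3. The product is `CS[C@H:1]1[C@H:6](c2ccccc2)[N:7]=[N:9][CH2:3]1`. In it C6-N7 drops to a single bond, C1-C3 drops to a single bond, and the double bond of the ring lies between N7 and N9. The phenyl-bearing carbon ends up next to the sulfur-bearing carbon, and the methylene end sits on nitrogen.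

That leaves several questions which the drawings cannot settle. Where on the path does the transition state lie? Has one of the two new bonds come further there than its partner? Do the bonds change in one go, or with a pause between them? And how high is the barrier?

Two conventions are needed to walk the path. For the energies, the level is B3LYP-D3(BJ)/def2-SVP in the gas phase and the energies are given in electronic energy, unless something else is named; a barrier is counted from the complex of the two partners. For the bonds, the bond orders are of Wiberg's kind, in the IAO basis.

Now follow the path from the reactant end, and keep your eye on the two gaps that have to close, one between the carbons and one between nitrogen and the methylene carbon. The calculation finds that 27% into the stretch of the path in which the bonds change, the electronic energy at B3LYP-D3(BJ)/def2-SVP in the gas phase stands at 18.6 kcal/mol above the complex of the two partners; C6-C1 is 2.39 Å long (bond order 0.18), N9-C3 is 2.34 Å long (0.19).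

Next, look for the top of the energy profile. According to the calculation, the transition state comes at 42% of the stretch of the path in which the bonds change. As for its character, judged by how far the bond changes have come, the transition state is early. Comparing the two gaps at that place, at the transition state, C6-C1 and N9-C3 are about equally far along. On the question of a pause, the calculation shows that along the path the bonds change in one stage.

The height of the top comes next. The calculation gives a barrier of 21.4 kcal/mol in electronic energy above the complex of the two partners at B3LYP-D3(BJ)/def2-SVP in the gas phase. With energies recomputed on the same geometries, it gives a barrier of 23.7 kcal/mol in electronic energy above the complex of the two partners at ωB97M-V/def2-TZVP//B3LYP-D3(BJ)/def2-SVP in the gas phase.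

Finally, go on to the product end and look again at the same two distances, now as bonds of the ring. The calculation finds that 97% into the stretch of the path in which the bonds change, the electronic energy at B3LYP-D3(BJ)/def2-SVP in the gas phase stands at -11.8 kcal/mol above the complex of the two partners; C6-C1 is 1.65 Å long (bond order 0.91), N9-C3 is 1.64 Å long (0.91).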